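`CC(=O)c1ccc[c:2]([O:9]/[C:4](C(F)(F)F)=[N:5]/C)c1`

Read as drawn, the reactant places three groups around the reacting atoms. C4 bears a trifluoromethyl group and is double-bonded to N5, N5 bears a methyl group, and O9 bridges C4 and the ring carbon C2, with an acetyl group meta to C2 on the same ring. The step as drawn is `CC(=O)c1ccc[c:2]([O:9]/[C:4](C(F)(F)F)=[N:5]/C)c1>>CC(=O)c1ccc[c:2]([N:5](C)[C:4](C(F)(F)F)=[O:9])c1`. The step drawn here, read from left to right, is a Chapman rearrangement. In the drawing C2-N5 forms and C2-O9 breaks, while O9-C4 rises to a double bond and C4-N5 drops to a single bond.

A forecaster reasoned from the structures and the changing bonds alone. The forecaster pictured N5 attacking C2 as C2-O9 stretched. It reasoned that aryl shifts of this kind would be intrinsically costly. It argued that the trifluoromethyl group would make N5 a weaker nucleophile and that the acetyl group would offer C2 only limited help from its meta position. The forecaster concluded that both features should add to the cost of the step. The forecaster thought that nucleophilic attack would drive the step, so C2-N5 should form appreciably before C2-O9 had lengthened far. It reasoned that both changes would stay within a single saddle with no intermediate, so the path should run in one continuous stage. It assumed that the strong driving force would pull the saddle toward the reactant, but it judged that the symmetric core would keep the saddle near the midpoint. The forecaster concluded that the transition state would be central.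

The calculation now speaks to these points, and its conventions come first. Here the level is B3LYP-D3(BJ)/def2-SVP in the gas phase, energies are told in electronic energy and a barrier is measured from the minimum at the reactant end of the path, save where something else is named. Bond orders are Wiberg bond orders in the IAO basis and charges are IAO charges.

The two bonds to follow along the path are those at C2, namely C2-N5 and C2-O9. For this pair, the point at 27% of the stretch of the path in which the bonds change has an electronic energy at B3LYP-D3(BJ)/def2-SVP in the gas phase of 35.1 kcal/mol above the minimum at the reactant end of the path, with 2.07 Å for C2-N5 (bond order 0.20), 1.61 Å for C2-O9 (0.76).

Where on the path does the transition state lie? The transition state lies at 46% of the stretch of the path in which the bonds change. On its position between the two ends, the blind forecast that the transition state would be central holds: at the transition state the two forming and breaking bonds stand, on average, at 47% of their change in bond order; under 40% counts as early and over 60% as late, so it is central; the per cent of the stretch measures something else, the place on the way.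

Do C2-N5 and C2-O9 change together or one after the other? At the transition state, C2-O9 and C2-N5 are about equally far along. C2-N5 is half changed at 49% of the stretch of the path in which the bonds change, and C2-O9 is half changed at 47% of that stretch. As regards the sequence, the blind forecast that C2-N5 would change before C2-O9 along the path stays open: the calculation does not settle it. The forecast that the path would run in one stage holds: along the path the bonds change in one stage.

How high does the saddle stand? It comes to a 44.4 kcal/mol barrier in electronic energy above the minimum at the reactant end of the path at ωB97M-V/def2-TZVP//B3LYP-D3(BJ)/def2-SVP in the gas phase. The path itself carries a 42.9 kcal/mol barrier in electronic energy above the minimum at the reactant end of the path at B3LYP-D3(BJ)/def2-SVP in the gas phase. For the height, the blind forecast of 38.0 kcal/mol for the barrier in electronic energy above the minimum at the reactant end of the path at B3LYP-D3(BJ)/def2-SVP in the gas phase was 4.9 kcal/mol too low.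

C2-N5 and C2-O9 remain the bonds to read on the far side of the saddle. At this pair, the point at 96% of the stretch of the path in which the bonds change has an electronic energy at B3LYP-D3(BJ)/def2-SVP in the gas phase of 5.8 kcal/mol above the minimum at the reactant end of the path, with 1.54 Å for C2-N5 (bond order 0.92), 2.24 Å for C2-O9 (0.04). The point at 96% of that stretch is not the path's end: its energy stands 25.3 kcal/mol above the minimum at the product end of the path. The calculation gives a -19.5 kcal/mol reaction energy in electronic energy between the minima at the two ends of the path at B3LYP-D3(BJ)/def2-SVP in the gas phase.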